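In the reaction `C[C:9](C)=[S+:3][O-:1].O=C(C(F)(F)F)[C:7]1=[CH:6]CCC1>>C[C:9]1(C)[S:3][O:1][C@H:6]2CCC[C@@:7]12C(=O)C(F)(F)F`, two methyl groups stand on C9, and a carbonyl group bearing a trifluoromethyl group stands on C7, next to C6, which carries one hydrogen. The step drawn here, read from left to right, is a 1,3-dipolar cycloaddition of a sulfine (a thiocarbonyl oxide) to an alkene. The group on the reacting carbon of the ring sits under the dipole's middle atom, and the ring that holds the reacting double bond points away from that atom. The sulfine is a chain of three atoms, C9, S3 and O1, drawn with a double bond between C9 and S3, a formal positive charge on S3 and a formal negative charge on O1. The other reactant is a cyclopentene: a ring of five carbon atoms that holds the double bond C7-C6 and three methylene groups. On the product side, two bonds are new: C9-C7 and O1-C6. C9-S3 drops to a single bond. C7-C6 also drops to a single bond. The product is one neutral molecule that carries no formal charges. Its new ring has five members, in the sequence C9, S3, O1, C6, C7, and it shares the bond C7-C6 with the carbocycle, giving two fused rings. At C7 the four neighbours are C9, C6, the carbonyl carbon and a ring methylene group; at C6 they are O1, C7, a ring methylene group and the hydrogen. Both C6 and C7 are drawn as stereocentres. S3 has two neighbours, C9 and O1. The two levels differ in how the energy is computed, not in the structures: the geometries are those of B3LYP-D3(BJ)/def2-SVP; electronic energies in the gas phase are used throughout; a reaction energy is the difference between the separate, relaxed molecules of the two sides. For this step the calculation gives a reaction energy of -19.8 kcal/mol at B3LYP/def2-SVP and of -33.6 kcal/mol at B3LYP-D3(BJ)/def2-SVP: a shift of -13.8 kcal/mol. For this class (512 counted steps), the same change of level shifts the reaction energy by -9.6 kcal/mol in the median, by -11.6 kcal/mol to -7.4 kcal/mol in eight of ten; this step, not one of those counted, lies under that span. With a further step of this class in hand, the class's rule gives that step's reaction energy at B3LYP-D3(BJ)/def2-SVP as the one at B3LYP/def2-SVP less 9.6 kcal/mol, give or take 2.2 kcal/mol, that span's farthest reach from its median; the margin is on the shift between the two levels alone, not on how accurate either level is. Applied to this step, the rule turns -19.8 kcal/mol into -29.4 kcal/mol (less 9.6 kcal/mol); the value computed at B3LYP-D3(BJ)/def2-SVP is -33.6 kcal/mol; the difference, 4.2 kcal/mol, is outside the margin. Oxidised sulfur needs a larger basis than def2-SVP. B3LYP-D3(BJ)/def2-SVP puts this step's reaction energy too low: on the same geometries ωB97M-V/def2-TZVP gives -26.7 kcal/mol.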